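`C[C:7](C)=[N+:5]=[N-:8].C[C:2](C=O)=[CH2:3]`

Let me take this slowly. C7-C3 forms. N8-C2 forms. Those are the two links that have to be made, and nothing as drawn has to break.

The partners are `C[C:7](C)=[N+:5]=[N-:8]` and `C[C:2](C=O)=[CH2:3]`. In the diazo compound C7 carries two methyl groups and is double-bonded to N5. N5 bears the positive formal charge. N8 sits at the end of the chain and bears the negative one. In the alkene C3 is the methylene end. C2 carries a methyl group and the aldehyde group.

Now I join them. C7 goes to C3, N8 goes to C2. That gives `C[C:7]1(C)[N:5]=[N:8][C@:2](C)(C=O)[CH2:3]1`. I walk round the product ring: two nitrogens and three carbons, so a five-membered ring. C7-N5 drops to a single bond. C3-C2 drops to a single bond. The double bond of the product lies between the two nitrogens. C2 ends up with four different neighbours, so it is a stereocentre. In the transition state the aldehyde's carbonyl group is s-cis to the reacting C3-C2 double bond.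

What is still open? Do the two new links close in one go, or does one run in front of the other? Where on the path does the top sit? How high is it?

I need conventions before I read anything. On bonding, the bond orders are of Wiberg's kind, in the IAO basis. On energies, barriers are counted from the complex of the two partners; unless something else is named they are given in electronic energy, in the gas phase, at B3LYP-D3(BJ)/def2-SVP.

I begin at the reactant end and look at the two gaps that have to close, carbon to carbon and nitrogen to carbon. In the calculation, 1% into the stretch of the path in which the bonds change, the electronic energy at B3LYP-D3(BJ)/def2-SVP in the gas phase stands at 3.1 kcal/mol above the complex of the two partners; C7-C3 is 2.64 Å long (bond order 0.08), N8-C2 is 2.78 Å long (0.04).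

Next I want the top of the path. As for its place, the transition state lies at 32% of the stretch of the path in which the bonds change. The computed climb to it is a barrier of 8.1 kcal/mol in electronic energy above the complex of the two partners at B3LYP-D3(BJ)/def2-SVP in the gas phase. A single-point energy on the same geometry gives a barrier of 10.0 kcal/mol in electronic energy above the complex of the two partners at ωB97M-V/def2-TZVP//B3LYP-D3(BJ)/def2-SVP in the gas phase.

Now I move on toward the product end. The things to watch are again the two closing distances and their bond orders, side by side, and the energy against the starting complex. On the product side of the path, 77% into the stretch of the path in which the bonds change, the electronic energy at B3LYP-D3(BJ)/def2-SVP in the gas phase stands at 13.7 kcal/mol below the complex of the two partners; C7-C3 is 1.60 Å long (bond order 0.92), N8-C2 is 2.02 Å long (0.58).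

One question is left, the one on sequence. Is there a stop on the way? According to the computed profile, the path has a single stage. And as for the two new bonds, along the path C7-C3 changes before N8-C2.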